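The forecaster could see the drawn structures, the list of bonds that change, and the level and medium asked for; it could see no energy, no length and no bond order. The reaction is `C=CC(=O)OC[CH:4]=[CH2:5].C[C:2](=[O:9])[O:6][OH:1]>>C=CC(=O)OC[C@@H:4]1[CH2:5][O:1]1.C[C:2]([OH:9])=[O:6]`. In the naming used below, partner A is `[CH2:5]=[CH:4]COC(=O)C=C`, which bears C4 and C5, and partner B is `C[C:2](=[O:9])[O:6][OH:1]`, which bears O1, C2, O6, H1 and O9. As drawn, partner B hands its terminal oxygen O1 to the allyl double bond of partner A. C5-O1 forms and C4-O1 forms. The product `C=CC(=O)OC[C@@H:4]1[CH2:5][O:1]1` holds a three-membered ring. O1-O6 breaks. O1-H1 breaks and H1-O9 forms, so the fragment that leaves is `CC(=O)O`.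

The forecaster reasoned that the ester oxygen one carbon away from the allyl double bond should withdraw some electron density and slow the attack of the oxygen. It reasoned that the alkene carries one substituent only and that the methyl group on the peracid would do little to help. On these two counts the forecaster expected a barrier somewhat above that of a plain alkyl olefin. For the geometry, the forecaster thought that positive charge would build on the substituted carbon C4, so that the unsubstituted C5 should be approached closely by O1. The forecaster pictured the proton H1 as still sitting on O1 at the saddle point, because its migration to O9 should trail the cleavage of the oxygen-oxygen bond. The forecaster argued that long forming carbon-oxygen bonds, an unmoved proton and an alkene that would keep its shape should place the transition state early on the path.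

The optimised saddle point has a single imaginary frequency of 464i cm-1. On the carbon side of the transferred oxygen, it shows C5-O1 measuring 2.15 Å at the transition state, and the forecast of 2.02 Å for C5-O1 came out 0.13 Å too short, which counts as a hit. For the two ring-closing contacts, C5-O1 at the transition state, 2.15 Å, is longer than C4-O1, 1.94 Å. The forecaster's guess that C5 would be the more closely approached carbon did not hold. The oxygen-oxygen bond starts with O1-O6 measuring 1.43 Å at the reactant end of the path and arrives at O1-O6 measuring 1.86 Å at the transition state. The proton comes next. Its old bond begins with O1-H1 measuring 0.99 Å at the reactant end of the path and has O1-H1 measuring 1.02 Å at the transition state. The forecast of 1.01 Å for O1-H1 came out 0.01 Å too short, which counts as a hit. Its new partner is O9, and O1-H1 at the transition state, 1.02 Å, is shorter than H1-O9, 1.57 Å.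

How far each bond has come is a question for the bond orders. A word on definitions: the bond orders are of Wiberg's kind, in the IAO basis and the charges are IAO charges, at B3LYP-D3(BJ)/def2-SVP. In the oxygen-oxygen cleavage, O1-O6 has made 49% of its change in bond order at the transition state, whereas for the proton O1-H1 has made 14% of its change in bond order. Along the whole path along the path O1-H1 lags behind O1-O6, and along the path H1-O9 and O1-H1 change together. Between the two molecules, partner A has given up 0.32 e of charge at the transition state. Over all five bonds, on average the several forming and breaking bonds stand at 30% of their change in bond order at the transition state. As to where the saddle point lies, the blind forecast that the transition state would be early holds: this is an early transition state.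

The energies remain. By convention, unless something else is named, an energy here is an electronic energy at ωB97M-V/def2-TZVP on geometries from B3LYP-D3(BJ)/def2-SVP in the gas phase, and a barrier is counted from the separated molecules. The cost of deforming the two molecules is split unevenly: the electronic distortion energy of partner B at B3LYP-D3(BJ)/def2-SVP in the gas phase, 29.4 kcal/mol, is larger than that of partner A, 2.6 kcal/mol. Against this cost stands an electronic interaction energy of -20.3 kcal/mol between the two distorted partners at the transition state at B3LYP-D3(BJ)/def2-SVP in the gas phase. The step as a whole has a reaction energy in electronic energy between the separate, relaxed molecules of the two sides at ωB97M-V/def2-TZVP//B3LYP-D3(BJ)/def2-SVP in the gas phase that comes to -49.6 kcal/mol. The height of the saddle point depends on the functional: one finds a barrier of 15.2 kcal/mol in electronic energy above the separated molecules at B3LYP-D3(BJ)/def2-TZVP//B3LYP-D3(BJ)/def2-SVP in the gas phase. With another functional there is a barrier of 26.4 kcal/mol in electronic energy above the separated molecules at M06-2X/6-311+G(d,p)//B3LYP-D3(BJ)/def2-SVP in the gas phase. The reference calculation yields a barrier of 24.8 kcal/mol in electronic energy above the separated molecules at ωB97M-V/def2-TZVP//B3LYP-D3(BJ)/def2-SVP in the gas phase. The blind forecast of 17.0 kcal/mol for the barrier in electronic energy above the separated molecules at ωB97M-V/def2-TZVP//B3LYP-D3(BJ)/def2-SVP in the gas phase came out 7.8 kcal/mol too low.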